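`c1(Sc2c([N+](=O)[O-])cc(/[CH:7]=[CH:3]/[C:8]([N:6]3[CH2:2]CN[CH2:5][C@@H:9]3[C:1]([O:4]C)=O)=[O:10])cc2)c(C(C)C)cccc1`

Both sides of this step hold the same atoms, the same bonds and the same configuration at C9. `c1(Sc2c([N+](=O)[O-])cc(/[CH:7]=[CH:3]/[C:8]([N:6]3[CH2:2]CN[CH2:5][C@@H:9]3[C:1]([O:4]C)=O)=[O:10])cc2)c(C(C)C)cccc1` Reading outward from the carbonyl, C8 carries O10, the alkene carbon C3 and the ring nitrogen N6. N6 sits in a six-membered piperazine ring with C2 and C9 as its ring neighbours: C2 is a plain methylene, and C9 is a stereocentre bearing the methyl ester through C1. Past the alkene lies an aromatic ring with a nitro group and a sulfur bridge to a second aromatic ring, which carries an isopropyl group. The motion is a turn about the carbon-nitrogen bond of a tertiary amide. The nitrogen carries three carbons, and C2 and C9 are unlike neighbours. A neural network potential named OrbMol v2 provided the energies and structures.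

The drawing leaves several things open. Which ring carbon faces O10 at each end, and how do they pass each other? What happens to C8-N6 and to the nitrogen on the way over? Do the ester arm and the alkene arm stay put? And what does the passage cost?

We begin with the two ring carbons. C9 and C2 trade places: C9 is on the side of O10 in the form it leaves, C2 in the form it reaches. We follow each one by its torsion. The torsion angle O10-C8-N6-C2 goes from about 155° in the form it leaves to 63° at the saddle point and to about 0° in the form it reaches. The dihedral angle O10-C8-N6-C9 is about 5° in the form it leaves, -66° at the transition state and about -155° in the form it reaches. At the transition state both groups on N6 lean toward O10, one on each face of the carbonyl plane.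

Now we read the bonds. At the saddle point C8-N6 stands at 1.44 Å; it is 1.37 Å in the form it leaves and 1.37 Å in the form it reaches. In the form it leaves C8-O10 is 1.22 Å, at the transition state 1.21 Å, in the form it reaches 1.22 Å. In the form it leaves the sum of the three bond angles at N6 is 354°, at the transition state about 335°, in the form it reaches 356°. The potential was fitted to ωB97M-V/def2-TZVPD.

Next come the arms. O4 is the ester oxygen on C1, and C5 is the ring carbon on C9. C1-C9 turns as well on the way. In the form it leaves the torsion O4-C1-C9-C5 is about 65°, at the saddle point 127°, in the form it reaches about -150°. On the other side, C3 ties the alkene to the carbonyl. C8-C3 turns as well on the way. The tilt about C8-C3, counted from flat, reads about 0° at the transition state, against about 50° in the form it leaves and about 50° in the form it reaches.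

Last, we write the energies on the board. Barriers start from the starting minimum, in gas-phase electronic energy. The path crosses a saddle point 12.6 kcal/mol above the start. A single starting conformer underlies the barrier. The end minus the start comes to 0.3 kcal/mol, and the two count as level. Only one of the two paths over the top was computed.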